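A: Which bonds have to be made and broken in `C[N:1]1[CH:2]=[C:4](Cc2ccccc2)[C:8](=O)[C:3]1=[O:5]>>C/[N:1]=[CH:2]/[C:4](Cc1ccccc1)=[C:8]=O.[C-:3]#[O+:5]`, and how high is the barrier of this step?

B: Two bonds have to break, N1-C3 and C3-C8; the other changes are changes of bond order between atoms already joined. The step drawn here, read from left to right, is a loss of carbon monoxide from a pyrrole-2,3-dione to an imidoylketene. Start with the reactant, `C[N:1]1[CH:2]=[C:4](Cc2ccccc2)[C:8](=O)[C:3]1=[O:5]`, whose ring has five members: N1, C2, C4, C8 and C3. N1 carries a methyl group and is bonded to C2 and C3. C2 carries one hydrogen and stands in a double bond to C4. C4 carries a benzyl group and is bonded to C8. C8 is a ketone carbon with its own oxygen, and it is bonded to C3. C3 is the second carbonyl carbon of the ring, double-bonded to O5. Both breaking bonds end at C3, so C3 leaves the ring with O5 attached and the ring opens. C3-O5 is a triple bond in the free carbon monoxide, `[C-:3]#[O+:5]`, drawn with a formal minus charge on C3 and a formal plus charge on O5. The other product is the open chain `C/[N:1]=[CH:2]/[C:4](=[C:8]=O)Cc1ccccc1`. N1-C2 rises to a double bond, the imine end of the chain. C4-C2 drops to a single bond. C8-C4 rises to a double bond, and C8, now bonded to C4 and its oxygen alone, is the ketene carbon.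

The two barriers told here count from the reactant at its lowest located minimum; in this class one molecule passes through the saddle point; all at B3LYP-D3(BJ)/def2-SVP in the gas phase, the geometries and harmonic frequencies too. Vibrations keep half a quantum each even at absolute zero: the zero-point energy; its change on the way to the saddle point goes into the barrier. With zero-point energy the barrier of this step reads 42.7 kcal/mol, in electronic energy 46.1 kcal/mol: they differ by the correction, -3.4 kcal/mol. 220 steps counted for the class: a median correction of -3.5 kcal/mol, four in five between -3.7 kcal/mol and -3.2 kcal/mol; this step's correction lies inside that range. With 3.5 kcal/mol taken off, the electronic barrier met the barrier with zero-point energy within 0.3 kcal/mol in at least four of five counted steps; the same serves for a further step of the class. What the median correction gives here, 42.6 kcal/mol, misses the computed 42.7 kcal/mol by 0.1 kcal/mol: inside the margin.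

How often such an estimate holds was counted on some computed cases of the class; for further cases it may hold less often.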